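The phenyl member: `C[C:5](c1ccccc1)=[N+:4]=[N-:6].N#C[C:2]#[CH:1]>>C[C@@:5]1(c2ccccc2)[N:4]=[N:6][C:2](C#N)=[CH:1]1`. The methoxycarbonyl member: `COC(=O)[C:5](C)=[N+:4]=[N-:6].N#C[C:2]#[CH:1]>>COC(=O)[C@@:5]1(C)[N:4]=[N:6][C:2](C#N)=[CH:1]1`. The two reactions shown share their class: either one, taken from left to right as drawn, is a 1,3-dipolar cycloaddition of a diazo compound to an alkyne.

The single change between the two structures is the group on C5: a phenyl group in the phenyl member, a methoxycarbonyl group in the methoxycarbonyl member. On the left-hand side of each reaction stand two molecules. One is a diazo compound, in which C5 carries a methyl group and the changed group and is double-bonded to N4; N4 is double-bonded to N6, with a formal positive charge on N4 and a formal negative charge on N6. The other, in both members, is an alkyne whose C1 carries a hydrogen and whose C2 carries a cyano group. On the right-hand side of each reaction stands one molecule, a five-membered ring of C5, N4, N6, C2 and C1. The right-hand side has two bonds that the left-hand side lacks: C5-C1 and N6-C2. C5-N4 drops to a single bond, C1-C2 drops to a double bond, and the two formal charges are gone. The changed group sits directly on C5, an atom whose bonds change, on each side of both reactions.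

One definition serves both members: right-hand side less left-hand side, taken between the separate, relaxed molecules of the two sides; a difference of 1.0 kcal/mol or less is too close to call; above that, the lower reaction energy is the more negative or less positive one; the four reaction energies are electronic energies, computed for the gas phase; reactants and products keep the structures optimised at B3LYP-D3(BJ)/def2-SVP, at whichever level their energy is computed. At B3LYP/def2-SVP the phenyl member shows a reaction energy of -40.2 kcal/mol, the methoxycarbonyl member one of -36.9 kcal/mol, so that the phenyl member lies 3.3 kcal/mol lower. The phenyl member has a reaction energy of -46.9 kcal/mol at B3LYP-D3(BJ)/def2-SVP, the methoxycarbonyl member one of -43.3 kcal/mol; the phenyl member's reaction energy is the lower of the two, by 3.6 kcal/mol. Subtracting the phenyl member's reaction energy from the methoxycarbonyl member's gives the energy of a formal exchange: the methoxycarbonyl member's reaction forwards, the phenyl member's backwards. The shifts from B3LYP/def2-SVP to B3LYP-D3(BJ)/def2-SVP are -6.7 kcal/mol (the phenyl member) and -6.4 kcal/mol (the methoxycarbonyl member); the difference reads +3.3 kcal/mol at B3LYP/def2-SVP and +3.6 kcal/mol at B3LYP-D3(BJ)/def2-SVP and so changes by 0.3 kcal/mol. From 315 reactions of this class 329 pairs were formed and counted: 0.7 kcal/mol is the median size of a difference's change, 6.8 kcal/mol that of a reaction energy's shift; in eight pairs out of ten the change is 1.7 kcal/mol or less; a lower member is named at B3LYP/def2-SVP in 241 pairs; at B3LYP-D3(BJ)/def2-SVP that member stays lower in 218, gives way in 5, and the call is too close in 18; this pair is part of that count. Given a further pair from this class, the difference at B3LYP/def2-SVP serves as the estimate at B3LYP-D3(BJ)/def2-SVP, to within 1.7 kcal/mol eight times out of ten; in 218 of the 241 ranked pairs the lower member stays the same; for a single reaction energy the median shift is 6.8 kcal/mol, two times the difference's 0.7 kcal/mol or more; whether either level is right in itself, these counts do not say. In this pair the difference changes by 0.3 kcal/mol, within the rule's 1.7 kcal/mol; and the phenyl member keeps the lower reaction energy from B3LYP/def2-SVP to B3LYP-D3(BJ)/def2-SVP.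

How often such an estimate holds was counted on some computed cases of the class; for further cases it may hold less often.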